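What sits on and next to the reacting atoms in `C[C:9]1=[C:5](c2ccc(F)cc2)[N:6](C)[C:1](=[O:7])[C:2]1=O>>C[C:9](/[C:5](c1ccc(F)cc1)=[N:6]/C)=[C:2]=O.[C-:1]#[O+:7]`? The reactant `C[C:9]1=[C:5](c2ccc(F)cc2)[N:6](C)[C:1](=[O:7])[C:2]1=O` is a five-membered ring of four carbons and one nitrogen. N6 carries a methyl group. C9 carries a methyl group too. C5 carries a fluorophenyl group, its fluorine para to the bond that joins it to C5. C1 and C2 are neighbouring carbonyl carbons, with O7 on C1 and an unlabelled oxygen on C2. C1 is bonded to N6, so it is an amide carbon. C2 is bonded to C9, so it is a ketone carbon.

Which atoms leave the ring? The product side holds two species. One is `[C-:1]#[O+:7]`, carbon monoxide, made of C1 and O7, the amide carbonyl of the reactant. All the other heavy atoms stay in `C/N=C(/C(C)=C=O)c1ccc(F)cc1`, an open chain.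

Which bonds have to go for that? C1 is held in the ring by two bonds, N6-C1 and C1-C2. Both break, and no new bond forms between atoms that were apart. The four remaining ring atoms stay joined as a chain: N6, C5, C9, C2.

What becomes of the two chain ends? At one end, N6-C5 rises to a double bond. This gives an imine, with the methyl group on N6 and the fluorophenyl group on C5. At the other end, C2-C9 rises to a double bond, and C2 keeps its oxygen. This gives a ketene, with the methyl group on C9. Between the two ends, C9-C5 drops to a single bond, so the double bond of the ring is gone from that position.

Each number in a solvent rests on single points at the gas-phase geometries, in electronic energy at B3LYP-D3(BJ)/def2-SVP, and is set against the gas phase; the barrier is counted from the minimum at the reactant end of the path; up to 0.5 kcal/mol counts as about the same. The calculation gives this step a barrier of 50.6 kcal/mol in the gas phase. The conductor-like model raises the barrier by 5.1 kcal/mol in acetonitrile and raises it by 2.7 kcal/mol in toluene. SMD raises the barrier by 6.8 kcal/mol in acetonitrile and raises it by 4.6 kcal/mol in toluene. Between the conductor-like model and SMD the barrier differs most for toluene: by 1.9 kcal/mol, SMD's being the higher.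

The charges are IAO charges. Of the labelled atoms, C1 is the amide carbonyl carbon and O7 its oxygen, C2 the ketone carbon, C9 the ring carbon with the methyl group, C5 the ring carbon with the fluorophenyl group and N6 the ring nitrogen; N6-C1 and C1-C2 break, N6-C5 and C2-C9 each rise to a double bond, C9-C5 drops to a single bond and C1-O7 rises to the triple bond of carbon monoxide. Signs aside, the labelled atoms bear about as much charge at the transition state as at the reactant end of the path. Take 100 steps computed alike whose labelled atoms bear about as much charge, signs aside, at the transition state: acetonitrile in the conductor-like model lowers the barrier in 46 of them, leaves it about the same in 36 and raises it in 18; this step is among the 18 with the higher barrier; in SMD acetonitrile raises this step's barrier.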